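How far apart do two kinds of calculation put the barrier of this step, and what do I allow for on a next step of its kind?

Let us start with the drawing: `C[C:4](=O)[O:2]/[C:5](C)=[CH:7]\[C:1](c1ccccc1F)=[O:6]>>C[C:4](=O)[O:6]/[C:1](c1ccccc1F)=[CH:7]\[C:5](C)=[O:2]`. As drawn, from left to right, this step is a 1,5-shift of an acyl group between the two oxygens of an enol ester of a 1,3-dicarbonyl compound.

Now the groups, atom by atom. In the reactant, the acyl carbon C4 bears a methyl group and a doubly bonded oxygen, and its remaining bond goes to O2. O2 links C4 to C5, the enol carbon, which carries a methyl group of its own and a double bond to C7. C7 bears one hydrogen, and its other neighbour is C1. C1 carries a phenyl ring, with a fluorine on the ring carbon next to the point of attachment, and a double bond to O6, the ketone oxygen. The five atoms O2, C5, C7, C1 and O6 thus form an open chain with an oxygen at each end, and the acyl group sits on O2. Both molecules are neutral and are isomers of each other: no atom enters or leaves.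

Six bonds change. The new bond O6-C4 forms, and O2-C4 breaks. C5-O2 rises to a double bond, and C7-C5 drops to a single bond. C1-C7 rises to a double bond, and O6-C1 drops to a single bond. In the product, `C[C:5](=[O:2])/[CH:7]=[C:1](\[O:6][C:4](C)=O)c1ccccc1F`, O6 now bears the acyl group, C1 holds O6 and the fluorinated ring, C7 keeps its hydrogen, and C5 is a ketone carbon bearing its methyl group.

The geometries come from B3LYP-D3(BJ)/def2-SVP; the barriers, electronic energies in the gas phase, count from the reactant at its lowest located minimum. This step's barrier reads 16.0 kcal/mol at M06-2X/def2-TZVP and 14.0 kcal/mol at ωB97M-V/def2-TZVP, a move by -2.0 kcal/mol. Over 160 steps of the class, computed alike, that change has a median of -2.1 kcal/mol; its middle eight tenths run from -2.6 kcal/mol to -1.7 kcal/mol: this step lies inside that span. Add the class's median to a barrier at M06-2X/def2-TZVP: in eight of ten or more of these steps the sum lay within 0.5 kcal/mol of the barrier at ωB97M-V/def2-TZVP; on a next step of the class allow for as much. For this step too the sum came within the allowance: 13.9 kcal/mol, 0.1 kcal/mol from its barrier at ωB97M-V/def2-TZVP.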